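Which bonds have to be made and broken in `O=[C:7]1[C@H:2]2[CH:4]=[C:6](F)[C@@H:5]([O:3]1)[C:1](c1cccs1)=[CH:10]2>>O=[C:7]=[O:3].F[c:6]1[cH:4][cH:2][cH:10][c:1](-c2cccs2)[cH:5]1`, and what sits at the atoms that react?

No pair of atoms has to be newly joined; the bonds at stake are C2-C7 and C5-O3, and both break. As drawn, from left to right, this step is a retro-Diels-Alder loss of carbon dioxide from the bicyclic adduct of a 2-pyrone and an alkyne. The reactant is a bicycle with C2 and C5 as its bridgeheads, each carrying one hydrogen, and three bridges link them. One is the lactone bridge: C7 is a carbonyl carbon bound to C2, and O3 is the ring oxygen bound to C5. The second bridge runs from C2 through C4 and C6 to C5, with a double bond C4-C6 and a fluorine on C6. The third runs from C2 through C10 and C1 to C5, with a double bond C10-C1 and a thienyl group on C1, attached through the thiophene carbon next to sulfur. C4 and C10 each carry one hydrogen. Breaking C2-C7 and C5-O3 frees the lactone bridge as carbon dioxide, in which O3-C7 rises to a double bond. The six carbons C2, C4, C6, C5, C1 and C10 already form a ring in the reactant, and it becomes the benzene ring of the product. In that ring, C2-C4, C2-C10, C6-C5 and C5-C1 gain double-bond character, while C4-C6 and C10-C1, double in the reactant, become ring bonds of the same kind. The fluorine and the thienyl group stand on this ring in a meta relation, with C5 between them.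

No structure was relaxed in a solvent model: each such model acts on the gas-phase geometries as they are; a barrier is counted from the reactant at its lowest located minimum; the barriers told here are electronic energies, all at B3LYP-D3(BJ)/def2-SVP. The barrier of this step is 16.9 kcal/mol in the gas phase, 15.8 kcal/mol in a conductor-like polarizable continuum model of acetonitrile; the shift with the change of medium is -1.1 kcal/mol. Looking at all 367 counted steps of this class, the median of the shifts is -1.0 kcal/mol, and -1.8 kcal/mol to -0.2 kcal/mol is the span of eight in ten; this step is one of the counted; it lies within that span. As for a further step of this class, the class's rule gives that step's barrier in the conductor-like model of acetonitrile as the one in the gas phase less 1.0 kcal/mol; the margin on that is 0.8 kcal/mol, the span's greatest distance from the median; what the margin covers is the shift's spread among the counted steps, not a model's error; the margin of this class is larger than half of its median shift (0.8 kcal/mol against 1.0 kcal/mol): in eight of ten counted steps the barrier shifts the same way, by -1.8 kcal/mol at one end and -0.2 kcal/mol at the other. With this step's own numbers the rule reads 16.9 kcal/mol less 1.0 kcal/mol, or 15.9 kcal/mol, beside 15.8 kcal/mol computed in the conductor-like model of acetonitrile, a distance of 0.1 kcal/mol, inside the margin; without the 1.0 kcal/mol of the rule the gap is 1.1 kcal/mol.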